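Question: in the step `Cl[C:3]#[N+:9][O-:6].C[C:8](c1ncco1)=[O:2]>>C[C@:8]1(c2ncco2)[O:6][N:9]=[C:3](Cl)[O:2]1`, which bonds change, and how high is the barrier?

Answer: in `Cl[C:3]#[N+:9][O-:6]`, a chlorine atom sits on C3, C3 is triple-bonded to N9, and N9 carries a formal positive charge next to O6 with its formal negative charge. In `C[C:8](c1ncco1)=[O:2]`, C8 is double-bonded to O2 and bears a methyl group and an oxazole ring, joined through the ring carbon that lies between the ring nitrogen and the ring oxygen.

The step drawn here, read from left to right, is a 1,3-dipolar cycloaddition of a nitrile oxide to a carbonyl group.

The carbon end of the nitrile oxide, C3, bonds to the carbonyl oxygen O2: C3-O2 forms. Its oxygen end, O6, bonds to the carbonyl carbon C8: O6-C8 forms. C3-N9 drops to a double bond, and O2-C8 drops to a single bond. The product is `C[C@:8]1(c2ncco2)[O:6][N:9]=[C:3](Cl)[O:2]1`, with a new ring through C8, O6, N9, C3 and O2 and with the formal charges gone. In it C3 bears chlorine beside O2, and C8 is a stereocentre bearing the methyl group, the oxazole ring, O6 and O2.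

One level throughout, B3LYP-D3(BJ)/def2-SVP, gas phase, geometries and harmonic frequencies included; in this class two molecules meet at the saddle point; each barrier is taken from the separated molecules.

The energy that vibrations keep at absolute zero, the zero-point energy, differs between starting point and saddle point: that difference is added to the electronic barrier.

+0.7 kcal/mol: that is the correction of this step, whose barrier is 6.8 kcal/mol in electronic energy and 7.5 kcal/mol with zero-point energy.

Four in five of 69 counted steps of the class show a correction from +0.7 kcal/mol to +1.7 kcal/mol, median +1.0 kcal/mol; this step's correction lies at the lower end of that range.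

With only the electronic barrier of a further step in hand: add 1.0 kcal/mol, keep 0.7 kcal/mol as margin; at least four of five counted steps lay inside.

6.8 kcal/mol plus 1.0 kcal/mol makes 7.8 kcal/mol; computed: 7.5 kcal/mol; the gap, 0.3 kcal/mol, lies inside the margin.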